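`c1ccc(/[CH:8]=[CH:4]/[CH2:5][O:7][C:3]#[N:9])cc1>>c1ccc([C@H:8]([N:9]=[C:3]=[O:7])[CH:4]=[CH2:5])cc1`

`COC/[CH:8]=[CH:4]/[CH2:5][O:7][C:3]#[N:9]>>COC[C@H:8]([CH:4]=[CH2:5])[N:9]=[C:3]=[O:7]`

The two reactions drawn here belong to one class: read from left to right, each is a [3,3]-sigmatropic rearrangement of an allylic cyanate or thiocyanate to an isocyanate or isothiocyanate.

The single change between the two structures is the group on C8: a phenyl ring in the phenyl member, and in the methoxymethyl member a methylene carbon that carries a methoxy group. The rest of each reactant is the same allylic cyanate. Its cyano unit, with C3 triple-bonded to N9, is attached through O7 to the methylene carbon C5, and C5 is bonded to C4 of the double bond C4-C8. In both members the new bond N9-C8 forms and O7-C5 breaks. In the same step C3-O7 rises to a double bond, C5-C4 rises to a double bond, C4-C8 drops to a single bond, and N9-C3 drops from a triple to a double bond. The changed group sits directly on C8, an atom that gains a bond, and its own bonds are not among those that change. Each product is an allylic isocyanate, with N9 double-bonded to C3, C3 double-bonded to O7, and a terminal double bond between C4 and C5. C8 now carries hydrogen, the changed group, N9 and C4, and it is a stereocentre drawn in one configuration.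

Each structure is optimised at B3LYP-D3(BJ)/def2-SVP, and the harmonic frequencies are computed on it at the same level; the numbers compared are barriers at B3LYP-D3(BJ)/def2-SVP in the gas phase; the two barriers have the same kind of zero: the reactant at its lowest located minimum; two barriers that lie 1.0 kcal/mol or less apart count as too close to call; a free energy here means 298.15 K and an ideal gas at 1 atm for every molecule.

In electronic energy, the phenyl member has a barrier of 13.0 kcal/mol and the methoxymethyl member one of 14.8 kcal/mol; the gap is 1.8 kcal/mol, and the lower barrier is the phenyl member's.

In free energy the calculation gives 12.7 kcal/mol for the phenyl member and 13.8 kcal/mol for the methoxymethyl member; the phenyl member's is the lower by 1.1 kcal/mol.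

Between electronic energy and free energy the two barriers move by -0.3 kcal/mol (the phenyl member) and -1.0 kcal/mol (the methoxymethyl member); taken as the methoxymethyl member's barrier less the phenyl member's, the gap is +1.8 kcal/mol in electronic energy and +1.1 kcal/mol in free energy, a move of 0.7 kcal/mol.

With 206 pairs of 148 reactions of this class counted, a barrier's move has a median size of 0.6 kcal/mol, a gap's move one of 0.4 kcal/mol, and eight of ten gaps move by no more than 1.1 kcal/mol; the order that is called in electronic energy, in 141 pairs, stands in free energy in 125, is turned round in none and is too close to call in 16; this pair is among those counted.

As for a further pair of this class, the gap in free energy is estimated as the gap in electronic energy, plus or minus 1.1 kcal/mol in eight cases of ten; the barriers themselves move somewhat further: 0.6 kcal/mol in the median against 0.4 kcal/mol, less than twice as far; none of these numbers says how accurate the harmonic treatment is.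

With 0.7 kcal/mol, the move of this pair's gap lies within the allowance of 1.1 kcal/mol; the order of the two holds, with the phenyl member the lower in electronic energy as in free energy.

How often such an estimate holds was counted on some computed cases of the class; for further cases it may hold less often.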